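`Brc1ccc([C:6]#[CH:3])cc1.C[B:9](C)[Cl:8]`

The question is which bonds change in this step and how far its reaction energy is corrected. The alkyne carbon C3 is the terminal one and bears a hydrogen, its neighbour C6 bears a para-bromophenyl ring, and the boron atom B9 of the second molecule bears two methyl groups besides the chlorine Cl8. Drawn in full, the step is `Brc1ccc([C:6]#[CH:3])cc1.C[B:9](C)[Cl:8]>>C[B:9](C)/[CH:3]=[C:6](/c1ccc(Br)cc1)[Cl:8]`. As drawn, from left to right, this step is a haloboration of an alkyne, boron and the halogen adding to one side over four centres. The four centres are C3, C6, B9 and Cl8. The left side holds two molecules, the arylacetylene `[CH:3]#[C:6]c1ccc(Br)cc1` and the chloroborane `C[B:9](C)[Cl:8]`. The right side holds one molecule, the alkenylborane `C[B:9](C)/[CH:3]=[C:6](\[Cl:8])c1ccc(Br)cc1`. Two bonds are new on the right: C3-B9 forms at the carbon bearing the hydrogen, and C6-Cl8 forms at the carbon bearing the ring. One bond is gone: B9-Cl8 breaks. The C3-C6 triple bond of the alkyne is drawn as a double bond in the product. C3 and C6 are each bonded to two atoms on the left and to three on the right. Across C3-C6 the product is drawn with B9 and Cl8 on one side, and with the ring and the hydrogen of C3 on the opposite side. Throughout this class two molecules become one; the level is B3LYP-D3(BJ)/def2-SVP in the gas phase, for geometries and harmonic frequencies too; for both reaction energies the reactant side's energy is taken off the product side's: a difference between the separate, relaxed molecules of the two sides; 298.15 K, every species an ideal gas at 1 atm. For this step the calculation gives a reaction energy of -14.7 kcal/mol in electronic energy and of -1.5 kcal/mol in free energy: its correction is +13.2 kcal/mol. By itself the entropy term is +11.0 kcal/mol: of two molecules' translation and rotation only one molecule's is left in the product; the rest of the correction, +2.2 kcal/mol, is zero-point energy and thermal enthalpy. Whatever the class, over 22,021 computed steps in which two molecules become one, the largest with 28 non-hydrogen atoms, the middle one of the corrections is +18.1 kcal/mol; four in five stay between +16.1 kcal/mol and +19.7 kcal/mol; where no class is known, add 18.1 kcal/mol to the electronic reaction energy and keep a margin of 2.0 kcal/mol. The margin is too narrow for some kinds of joining, though, whose correction is only about 15 kcal/mol. Within the class, over 62 counted steps, the correction has its median at +13.7 kcal/mol; +12.6 kcal/mol to +14.6 kcal/mol holds four of five; this step lies inside that range. Knowing the class sharpens the estimate: add 13.7 kcal/mol to the electronic reaction energy of a further step to reach the one in free energy, margin 1.1 kcal/mol, that range's farthest reach from its median; a margin here is on the correction alone, not on the reaction energy's own accuracy. On this step, by the count of molecules alone, -14.7 kcal/mol plus 18.1 kcal/mol gives 3.4 kcal/mol, 4.9 kcal/mol from the computed -1.5 kcal/mol: outside the count's margin of 2.0 kcal/mol. By the class's rule the estimate is -14.7 kcal/mol plus 13.7 kcal/mol, or -1.0 kcal/mol: a gap of 0.5 kcal/mol to the computed -1.5 kcal/mol, inside that rule's margin of 1.1 kcal/mol; on this step the class's rule is the closer of the two. With the geometries unchanged, a better level, ωB97M-V/def2-TZVP, gives this step an electronic reaction energy of -11.2 kcal/mol. In free energy that makes +2.0 kcal/mol, which is uphill, not downhill.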